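`C/[N+:1]([CH2-:6])=[CH:2]\[C:5](C)=O.C[C:4]#[C:3]Br`

Notes to self on what "the barrier" means for this cycloaddition. Bonds to track: C2-C4 forms and C6-C3 forms, between `C/[N+:1]([CH2-:6])=[CH:2]\[C:5](C)=O` and `C[C:4]#[C:3]Br`. The triple bond C4-C3 drops to a double bond and the double bond N1-C2 drops to a single bond in `C[N:1]1[CH2:6][C:3](Br)=[C:4](C)[C@H:2]1[C:5](C)=O`. C2 carries the acetyl group through C5, C6 is the methylene end on N1, and C3 carries the bromine. The product as drawn holds a five-membered ring. In the transition state the acetyl carbonyl group is s-cis to the reacting N1-C2 double bond.

Open questions: how high is the saddle point, in which kind of energy, and counted from where?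

Convention before anything else: energies are given in electronic energy at ωB97M-V/def2-TZVP//B3LYP-D3(BJ)/def2-SVP in the gas phase, unless something else is named, and a barrier is counted from the separated molecules. In that convention the calculation gives a barrier of 4.7 kcal/mol in electronic energy above the separated molecules at ωB97M-V/def2-TZVP//B3LYP-D3(BJ)/def2-SVP in the gas phase.

Now the kinds of energy, one at a time. With the vibrational ground level included I get a barrier of 5.9 kcal/mol in electronic energy with zero-point energy above the separated molecules at ωB97M-V/def2-TZVP//B3LYP-D3(BJ)/def2-SVP in the gas phase. Next on the ladder stands a barrier of 5.6 kcal/mol in enthalpy above the separated molecules at ωB97M-V/def2-TZVP//B3LYP-D3(BJ)/def2-SVP in the gas phase. The free energy step is the one to remember: going from electronic energy to free energy (harmonic, 1 atm) at B3LYP-D3(BJ)/def2-SVP in the gas phase raises the barrier, counted from the separated molecules, by 12.5 kcal/mol. At the home level the same saddle point then shows a barrier of 17.2 kcal/mol in free energy (harmonic, 1 atm) above the separated molecules at ωB97M-V/def2-TZVP//B3LYP-D3(BJ)/def2-SVP in the gas phase.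

What happens to the soft vibrations? The Grimme treatment places the entropy of each vibration between that of a harmonic oscillator and that of a free rotor, moving toward the rotor as the vibration gets softer, while zero-point energy and enthalpy stay harmonic. With it the computed value is a barrier of 18.0 kcal/mol in free energy (low modes after Grimme, 1 atm) above the separated molecules at ωB97M-V/def2-TZVP//B3LYP-D3(BJ)/def2-SVP in the gas phase. Changing the standard state as well leaves a barrier of 16.1 kcal/mol in free energy (low modes after Grimme, 1 M) above the separated molecules at ωB97M-V/def2-TZVP//B3LYP-D3(BJ)/def2-SVP in the gas phase.

Last question: from where is the count started? The two partners form a complex, and that is a second zero. Starting there, the climb comes out as a barrier of 11.0 kcal/mol in electronic energy above the complex of the two partners at ωB97M-V/def2-TZVP//B3LYP-D3(BJ)/def2-SVP in the gas phase. Same zero, other kind: a barrier of 12.6 kcal/mol in free energy (low modes after Grimme, 1 M) above the complex of the two partners at ωB97M-V/def2-TZVP//B3LYP-D3(BJ)/def2-SVP in the gas phase. How far apart do the two zeros lie at the geometry level? There, counted from the complex of the two partners the barrier in electronic energy at B3LYP-D3(BJ)/def2-SVP in the gas phase is 8.0 kcal/mol higher than counted from the separated molecules. One caution: in a basis of this size each partner borrows the other's basis functions once the two are close, which lowers the complex and the transition state by a few kcal/mol against the separated molecules (basis-set superposition).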